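Look at what stands around the reacting atoms: a methylsilyl group on a methylene carbon at one end of the chain, and a phenyl ring on an alkene carbon at the other: `C[SiH2:9][CH2:5]/[CH:6]=[CH:7]/c1ccccc1>>C[SiH2:9][C@@H:7](c1ccccc1)[CH:6]=[CH2:5]`. The step drawn here, read from left to right, is a 1,3-silyl shift of an allylsilane. What do you have on the left? Si9 carries a methyl group, two hydrogens and C5, and you can see that C5 is a methylene carbon bonded to C6. C6 and C7 share the double bond, drawn trans, and each bears one hydrogen; C7 also bears the phenyl ring. And what do you have on the right? The product is a silane in which Si9 is bonded to C7. C7 now has four different partners, namely Si9, the phenyl ring, one hydrogen and C6, and it is drawn as a stereocentre of one definite configuration. C6 and C5 form a vinyl group on C7, with C5 as its methylene end. Which bonds change? The new bond is Si9-C7, and Si9-C5 is lost. C5-C6 rises to a double bond, and C6-C7 drops to a single bond. The geometries come from B3LYP-D3(BJ)/def2-SVP and stay the same at both levels; electronic energies in the gas phase are used throughout; reaction energies are differences between the reactant and the product, each at its lowest located minimum. At B3LYP/def2-SVP this step's reaction energy is 8.5 kcal/mol; at B3LYP-D3(BJ)/def2-SVP it is 5.9 kcal/mol: a shift of -2.6 kcal/mol. In this class, with 227 steps counted, the median shift is -2.0 kcal/mol, with eight of ten between -2.8 kcal/mol and -0.7 kcal/mol; this step, one of those counted, lies inside that span. On a further step of the class, the class's rule gives that step's reaction energy at B3LYP-D3(BJ)/def2-SVP as the one at B3LYP/def2-SVP less 2.0 kcal/mol, allowing 1.3 kcal/mol, as far as that span reaches from the median; it is the shift's spread that the margin measures: how near either level comes to the true value is another matter. For this step the rule yields 8.5 kcal/mol less 2.0 kcal/mol, that is 6.5 kcal/mol; the calculation at B3LYP-D3(BJ)/def2-SVP has 5.9 kcal/mol, 0.6 kcal/mol away, inside the margin.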